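Two bonds change in `C=C1C[C:5]1(N)[C:9]#[N:6]>>C=C1C[C:5]1(N)[N+:6]#[C-:9]`. C5-N6 forms. C5-C9 breaks. In this step, as in every member of its class, a carbon-nitrogen bond forms and a carbon-carbon bond breaks; the members are steps that start from one molecule, all from two public data sets and recomputed here. In the steps of one class the same bonds change and the same ones share an atom; the members have at most 10 non-hydrogen atoms. The reactant is built on a cyclopropane ring of three carbon atoms. One ring carbon carries an exocyclic methylene group through a carbon-carbon double bond, the second is an unsubstituted ring methylene, and the third is C5, the reacting ring carbon. Beyond its two ring bonds, C5 holds a primary amino group and a cyano group. The cyano group is attached through its carbon, C9, and ends in its nitrogen, N6, to which C9 is triple-bonded. The reactant is neutral and carries no formal charges. In this molecule C5 and N6 are separated by C9, and the two changing bonds share C5. The atoms that become bonded are therefore the ring carbon and the far end of the two-atom cyano unit attached to it. The product is an isocyanide: C5 now bears the amino group and N6, which has a formal positive charge, while C9 is the terminal atom, with a formal negative charge. Gas phase, electronic energies, barriers from the minimum at the reactant end of the path; the geometries come from B3LYP-D3(BJ)/def2-SVP. This step's barrier is 54.4 kcal/mol at M06-2X/def2-TZVP and 53.3 kcal/mol at ωB97M-V/def2-TZVP: it moves by -1.1 kcal/mol. For that change the class's median is -0.6 kcal/mol over 297 steps computed alike; eight of ten lie between -1.4 kcal/mol and +2.3 kcal/mol; this step lies inside that span. A median move of -0.6 kcal/mol is less than the scatter around it: the allowance counts for more than the median; for a next step computed alike expect the barrier at ωB97M-V/def2-TZVP within 2.9 kcal/mol of its barrier at M06-2X/def2-TZVP plus the class's median: in the class itself that held for eight of ten or more of the steps. Left as it stands, this step's 54.4 kcal/mol at M06-2X/def2-TZVP lies 1.1 kcal/mol from its barrier at ωB97M-V/def2-TZVP; with the median added the sum reads 53.8 kcal/mol and misses by 0.5 kcal/mol: within the allowance. This step is itself among the 297 steps counted.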